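I start with what the forecaster could see. It had the two drawn molecules, the list of bonds that change, and the question. It had no energy, no length and no bond order from any calculation.

Let me set the names. In this reaction partner A is `C[CH:7]([NH2:8])[OH:3]`, which bears O3, C7, N8 and H3, and partner B is `[CH2:2]=[C:5]=[O:10]`, which bears C2, C5 and O10. The whole change is `[O:10]=[C:5]=[CH2:2].C[CH:7]([OH:3])[NH2:8]>>C[CH:7]=[O:3].[CH3:2][C:5](=[O:10])[NH2:8]`.

Now I read the drawing. N8 sits on C7, and so does O3, which carries H3. C5 is the middle carbon of the cumulated unit, C2 its methylene end. Four bonds are in play. C5-N8 forms. C2-H3 forms. H3-O3 breaks. N8-C7 breaks. I count the atoms that take part: H3, O3, C7, N8, C5, C2. That makes a ring of six atoms. The products are `CC=O` and `CC(N)=O`.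

What did the forecaster make of this? It pictured one cyclic transfer, in which the amino group and the hydrogen would pass across the ring. The forecaster reasoned that attack at C5 and delivery of H3 to C2 should help one another. It thought that the N8-C7 bond would give way easily, and that the product pair should lie below the reactants. From the ordered ring the forecaster expected a middling barrier. It would not be a tiny one, the forecaster argued, because a carbon-nitrogen bond would have to stretch and the hydrogen would have to move within the ring. For H3 it expected a place roughly midway but still closer to O3, since the forecaster thought that proton motion should be easy. For N8-C7 it expected a bond stretched but not yet broken, because the forecaster reasoned that the pull from C5-N8 would be only partly developed. The transition state should look like neither end, the forecaster concluded.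

Now I go to the calculation, geometry first. The saddle point shows lengths of 1.46 Å for C2-H3 and 1.53 Å for C5-N8 and 1.20 Å for H3-O3 and 1.71 Å for N8-C7 at the transition state. I want the starting values of the two breaking bonds beside these. The calculation gives H3-O3 at 0.97 Å at the reactant end of the path and N8-C7 at 1.46 Å.

How far has each bond gone? I need a convention here: the charges are IAO charges and the bond orders are of Wiberg's kind, in the IAO basis, at B3LYP-D3(BJ)/def2-SVP. By that count, C5-N8 has made 67% of its change in bond order at the transition state, and N8-C7 has made 33% of its change in bond order. For the hydrogen, H3-O3 has made 46% of its change in bond order, and C2-H3 has made 42% of its change in bond order. Over the set, the four forming and breaking bonds have made 47% of their change in bond order on average. The calculation also gives a synchronicity of 0.86 at the transition state. On the sequence, along the path N8-C7 lags behind C5-N8, and along the path H3-O3 and C2-H3 change together. As to the shape of the route, the path has a single stage.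

Which way does charge move? The calculation finds that partner A has given up 0.32 e of charge at the transition state.

Next I need energies. The convention is said once: the level is ωB97M-V/def2-TZVP//B3LYP-D3(BJ)/def2-SVP in the gas phase and the energies are given in electronic energy, unless something else is named; a barrier is counted from the complex of the two partners. The calculation gives a barrier of 18.2 kcal/mol in electronic energy above the complex of the two partners at ωB97M-V/def2-TZVP//B3LYP-D3(BJ)/def2-SVP in the gas phase. For the whole step it gives a reaction energy of -29.0 kcal/mol in electronic energy between the minima at the two ends of the path at ωB97M-V/def2-TZVP//B3LYP-D3(BJ)/def2-SVP in the gas phase.

What does reaching the saddle point cost each partner? According to the calculation, the 37.2 kcal/mol of electronic energy to distort partner A, the 38.8 kcal/mol of electronic energy to distort partner B and the electronic interaction energy of -71.3 kcal/mol between them add up to the barrier of 4.7 kcal/mol in electronic energy above the separated molecules at B3LYP-D3(BJ)/def2-SVP in the gas phase.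

Now the verdicts, one at a time. On the height: the blind forecast of 28.0 kcal/mol for the barrier in electronic energy above the complex of the two partners at ωB97M-V/def2-TZVP//B3LYP-D3(BJ)/def2-SVP in the gas phase came out 9.8 kcal/mol too high. On the hydrogen: the blind forecast of 1.20 Å for H3-O3 at the transition state came out exactly right, which counts as a hit. On the carbon-nitrogen bond that breaks: the forecast of 1.80 Å for N8-C7 came out 0.09 Å too long, which counts as a hit. On the look of the saddle point: the blind forecast that the transition state would be central holds: the transition state is central.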